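Bonds to make and break in `CC[N+:7](=[CH2:5])[O-:1].FC(F)(F)[N:6]=[CH2:3]>>CC[N:7]1[CH2:5][N:6](C(F)(F)F)[CH2:3][O:1]1`: C5-N6 and O1-C3 form, C5-N7 drops to a single bond, and N6-C3 drops to a single bond. The two partners are `C=[N+]([O-])CC` and `C=NC(F)(F)F`, and what comes out is `CCN1CN(C(F)(F)F)CO1`. The step drawn here, read from left to right, is a 1,3-dipolar cycloaddition of a nitrone to an imine.

Now atom by atom, for my own later reading. In the nitrone the reacting atoms make a chain of three: C5, N7, O1. C5 is a methylene end, carrying two hydrogens and double-bonded to N7. N7 is the middle atom of the chain and has the formal plus charge. O1 is the end of the chain and has the formal minus charge. This partner has one group beyond those atoms: an ethyl group on N7, joined through its methylene carbon.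

In the imine the reacting atoms are N6 and C3, joined by a double bond. C3 is again a methylene end with two hydrogens. N6 bears a trifluoromethyl group, and that is the one substituent on this partner.

The pairing: the two ends of the nitrone chain go to the two ends of the imine double bond. C5 joins N6, so the new bond C5-N6 links a methylene carbon to the nitrogen bearing the trifluoromethyl group. O1 joins C3, so the new bond O1-C3 links the oxygen to the other methylene carbon.

Reading the product round its ring: N7, C5, N6, C3, O1, and back to N7. That is a five-membered ring of one oxygen, two nitrogens and two carbons. N7-O1 is a single bond as drawn on both sides of the arrow. In the product C5 stands between the two nitrogens, and C3 stands between N6 and O1. The ethyl group stays on N7 and the trifluoromethyl group stays on N6. The product is drawn with no formal charges.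

At the saddle point the reacting atoms form a ring of five atoms, and the shape is exo.

A bond's progress is the share made of its change in Wiberg bond order from end to end of the path; the energies, electronic, in the gas phase, at B3LYP-D3(BJ)/def2-SVP, count from the complex of the two partners. This step's barrier is 11.6 kcal/mol and its reaction energy -17.5 kcal/mol. At the saddle point C5-N6 measures 2.21 Å (bond order 0.31) and O1-C3 measures 1.80 Å (bond order 0.54). There the two forming bonds have come 43% of their way on the mean; in its class, 39 steps computed alike, the median is 44% and eight of ten lie between 39% and 47%: this step lies inside that span. Cut in two at their median reaction energy, -12.6 kcal/mol, these steps part so: the more downhill half has its saddle points at a median of 43%, the other half at 46%: in this class the bonds have come less far at the saddle points of the more downhill steps; this step is of the more downhill half. Its class beside two others computed alike, in the order of their median reaction energies; each gives that median and the median of how far the bonds have come at the saddle points: an uncatalysed four-centre hydrosilylation of a carbonyl group, 32 steps: -36.1 kcal/mol, 42%; this step's class, 39 steps: -12.6 kcal/mol, 44%; an uncatalysed transfer of two hydrogens from an alcohol to a carbonyl group, 40 steps: +5.8 kcal/mol, 51%. In this step's class the bonds have come within 5 points of the class's median in eight of ten or more of the steps: so much to allow for on a next step of the class; less far the more downhill that next step is.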